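The nitro member: `C[C:3](C)=[CH:5][N+](=O)[O-].CC(C)[C:9](=[O:4])[O:6][OH:8]>>C[C:3]1(C)[C@@H:5]([N+](=O)[O-])[O:8]1.CC(C)[C:9]([OH:4])=[O:6]`. The trifluoromethyl member: `C[C:3](C)=[CH:5]C(F)(F)F.CC(C)[C:9](=[O:4])[O:6][OH:8]>>C[C:3]1(C)[C@H:5](C(F)(F)F)[O:8]1.CC(C)[C:9]([OH:4])=[O:6]`.

The pair shown is made of two reactions of a single class: from left to right as drawn, an epoxidation of an alkene by a peracid (the Prilezhaev reaction) each time.

One thing differs between the two drawings: the group on C5, a nitro group in the nitro member and a trifluoromethyl group in the trifluoromethyl member. Everything else I note here applies to both.

Left-hand side: two molecules. One is the alkene, with a double bond C3-C5, two methyl groups on C3, and on C5 a hydrogen and the varied group. The other is the peracid, the same molecule in both members: C9 carries an isopropyl group, is double-bonded to O4 and single-bonded to O6, and the chain runs on from O6 to O8 and ends in H8.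

Right-hand side: again two molecules, an epoxide and a carboxylic acid. The epoxide ring has three members, one of them oxygen. Its atoms are C3, C5 and O8. The acid holds C9, O4, O6 and H8.

Bonds the right-hand side has and the left-hand side lacks: C3-O8, C5-O8 and H8-O4. Gone: O8-H8 and O8-O6. C3-C5 drops to a single bond. O6-C9 rises to a double bond, and C9-O4 drops to a single bond.

The varied group is bonded directly to C5, so on both sides it sits on an atom whose bonds change: on the left an alkene carbon, on the right a ring carbon bonded to O8. It stands next to C3.

One definition serves both members: right-hand side less left-hand side, taken between the separate, relaxed molecules of the two sides; the same structures, those optimised at B3LYP-D3(BJ)/def2-SVP, are used at both levels; which member has the lower, that is the more negative, reaction energy is said only for differences above 1.0 kcal/mol; the four reaction energies are electronic energies, computed for the gas phase.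

At B3LYP-D3(BJ)/def2-SVP the nitro member shows a reaction energy of -49.0 kcal/mol, the trifluoromethyl member one of -48.6 kcal/mol; the two differ by 0.4 kcal/mol: too close to call.

At ωB97M-V/def2-TZVP, -51.3 kcal/mol is computed as the reaction energy of the nitro member, -49.9 kcal/mol as that of the trifluoromethyl member, so that the nitro member lies 1.4 kcal/mol lower.

The difference, the trifluoromethyl member's reaction energy less the nitro member's, is what a formal exchange would cost or give: the trifluoromethyl member's reaction forwards together with the nitro member's backwards.

Putting ωB97M-V/def2-TZVP in place of B3LYP-D3(BJ)/def2-SVP shifts the nitro member's reaction energy by -2.3 kcal/mol and the trifluoromethyl member's by -1.3 kcal/mol: the difference goes from +0.4 kcal/mol to +1.4 kcal/mol, a change of 1.0 kcal/mol.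

For 570 pairs from 412 reactions of the class, this change of level shifts a reaction energy by 1.8 kcal/mol and the difference within a pair by 0.2 kcal/mol, median sizes; in eight pairs out of ten the difference changes by at most 0.5 kcal/mol; ranking is possible at B3LYP-D3(BJ)/def2-SVP for 314 pairs: at ωB97M-V/def2-TZVP the ranking comes out the same in 289, opposite in none, too close to call in 25; this pair was itself counted.

If the pair is a new one of this class, take the difference as it stands at B3LYP-D3(BJ)/def2-SVP and use that value at ωB97M-V/def2-TZVP: eight pairs out of ten stay within 0.5 kcal/mol; of the 314 ranked pairs the ranking survives in 289; the 0.2 kcal/mol of a difference compares with 1.8 kcal/mol for a reaction energy on its own: at least double; whether either level is right in itself, these counts do not say.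

The rule, applied to this pair, misses by 1.0 kcal/mol, outside the 0.5 kcal/mol allowed; no ranking can be given at B3LYP-D3(BJ)/def2-SVP; at ωB97M-V/def2-TZVP the nitro member is the lower.

How often such an estimate holds was counted on some computed cases of the class; for further cases it may hold less often.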